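Notes to self on one step: `C[C:7](=O)[CH2:2]/[C:1](N)=[CH:3]\N>>C[C:7](=O)[C@@H:3](N)[C:1](N)=[CH2:2]`.

The forecaster thought of this at once as an acyl group walking along a three-carbon unit. It reasoned that C7 would pass from one end of that unit to the other in a single concerted step.

Reading the drawing before going on: C7 is the carbonyl carbon and carries a methyl group. In the reactant it is bonded to C2, and C1 and C3 each carry an amino group. C7-C3 forms and C2-C7 breaks. C2-C1 rises to a double bond and C1-C3 drops to a single bond.

The forecaster pictured C7 bridging C2 and C3 in a four-membered arrangement with C1. It reasoned that a carbonyl carbon could not bond well to both ends at once. The forecaster expected the three-carbon fragment to carry charge separation or radical character, and that should make the shift costly. The substituents should soften that cost somewhat. The forecaster argued that the two amino groups would make the three-carbon unit very electron-rich. It reasoned that the carbonyl would turn C7 into an acceptor. The bridging structure could then be stabilized as an allyl-type cation bonded to an acyl anion-like fragment. The forecaster judged that this softening would still leave a costly step.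

The forecaster weighed the enamine conjugation and simple methyl ketone of the reactant against the methylene enamine and alpha-amino ketone of the product. It thought the two ends looked roughly balanced. A step near thermoneutral should have a transition state close to symmetric. Both C7-C3 and C2-C7 should then be of similar length and stretched past a normal single bond. The forecaster concluded that the transition state would be central.

Now the calculation, and the plain question of how the path goes. The path runs in one stage. The reacting atoms form a ring of four atoms at the saddle point, which carries a single imaginary frequency of 729i cm-1.

Next, the two bonds that carry the shift, one at a time. Take C2-C7. The optimised structures have C2-C7 measuring 1.52 Å at the reactant end of the path and C2-C7 measuring 1.87 Å at the transition state. The forecast of 2.15 Å for C2-C7 is 0.28 Å longer than the calculated value.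

Then the bond that forms. The computed structures have C7-C3 measuring 1.54 Å at the product end of the path and C7-C3 measuring 1.88 Å at the transition state. The forecast of 2.15 Å for C7-C3 is 0.27 Å longer than the calculated value.

Lengths alone leave open how far each bond has got, so bond orders come next. A note on terms: charges are IAO charges and bond orders are Wiberg bond orders in the IAO basis. The saddle point has a bond order of 0.56 for C7-C3 at the transition state and a bond order of 0.58 for C2-C7. Along the carbon chain there is a bond order of 1.19 for C2-C1 and a bond order of 1.10 for C1-C3.

How far along is that, counted against the two ends? C7-C3 has covered 59% of the way to its product bond order, and C2-C7 has covered 41% of the way to its product bond order. On average the two forming and breaking bonds stand at 50% of their change in bond order. The motion across the saddle point is worth writing down too. Of the stretching of the two forming and breaking bonds in the imaginary mode, C7-C3 makes up 47%; of the stretching of the two forming and breaking bonds in the imaginary mode, C2-C7 makes up 53%.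

As to where the saddle point stands on the path, the blind forecast that the transition state would be central holds: the transition state is central. C7-C3 at the transition state, 1.88 Å, and C2-C7, 1.87 Å, are about the same.

Charges now, for the carbon that moves and for the two ends of the chain. The migrating carbon has 0.39 e on C7 at the reactant end of the path and 0.33 e on C7 at the transition state. The end it parts from has -0.30 e on C2 at the reactant end of the path and -0.39 e on C2 at the transition state. The end it goes to has -0.09 e on C3 at the reactant end of the path and -0.12 e on C3 at the transition state.

What remains is the energy. The convention for these notes: unless something else is named, an energy here is an electronic energy at B3LYP-D3(BJ)/def2-SVP in the gas phase, and a barrier is counted from the minimum at the reactant end of the path. For the overall step the calculation gives a reaction energy of 0.3 kcal/mol in electronic energy between the minima at the two ends of the path at B3LYP-D3(BJ)/def2-SVP in the gas phase.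

Then the height of the climb, with two checks on the same structures. The first check gives a 52.4 kcal/mol barrier in electronic energy above the minimum at the reactant end of the path at M06-2X/def2-TZVP//B3LYP-D3(BJ)/def2-SVP in the gas phase. The second check gives a 52.1 kcal/mol barrier in electronic energy above the minimum at the reactant end of the path at ωB97M-V/def2-TZVP//B3LYP-D3(BJ)/def2-SVP in the gas phase. The reference figure for this step is a 51.2 kcal/mol barrier in electronic energy above the minimum at the reactant end of the path at B3LYP-D3(BJ)/def2-SVP in the gas phase. The blind forecast of 38.0 kcal/mol for the barrier in electronic energy above the minimum at the reactant end of the path at B3LYP-D3(BJ)/def2-SVP in the gas phase lies 13.2 kcal/mol under the calculated value.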